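`CC[C:8]#[N+:4][N-:2]C.C/[CH:9]=[CH:6]/CO`

Two bonds have to be made in this step, C8-C9 and N2-C6, and no drawn bond is lost outright. C9-C6 drops to a single bond, and C8-N4 is a triple bond on the left of the drawing and a double bond on the right. The whole change is drawn as `CC[C:8]#[N+:4][N-:2]C.C/[CH:9]=[CH:6]/CO>>CC[C:8]1=[N:4][N:2](C)[C@@H:6](CO)[C@@H:9]1C`. As drawn, from left to right, this step is a 1,3-dipolar cycloaddition of a nitrile imine to an alkene.

In the nitrile imine, the atoms C8, N4 and N2 stand in a row. C8 bears an ethyl group and no hydrogen. N4 bears the formal positive charge and has only C8 and N2 as neighbours. N2 bears the formal negative charge and a methyl group. In the alkene, C9 carries a methyl group and one hydrogen, and C6 carries a hydroxymethyl group and one hydrogen. The new bonds therefore join the two ends of the row to the two ends of the double bond: C8 goes to the methyl-bearing carbon C9, and N2 goes to C6, the carbon with the hydroxymethyl group. The product thus holds a ring of five atoms, C8, N4, N2, C6 and C9, in which C6 and C9 are stereocentres and both formal charges are gone. The hydroxyl group keeps its bonds in the drawing.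

For the energies that come next, the setting, unless another is named: electronic energy, B3LYP-D3(BJ)/def2-SVP, the gas phase, with a barrier measured from the complex of the two partners. Likewise, by bond order is meant the Wiberg bond order in the IAO basis. The path has a single stage. The atoms to watch along it are the two pairs that become bonded, C8 with C9 and N2 with C6. At 24% of the stretch of the path in which the bonds change, the electronic energy at B3LYP-D3(BJ)/def2-SVP in the gas phase is 7.9 kcal/mol above the complex of the two partners, with C8-C9 at 2.49 Å (bond order 0.13), N2-C6 at 2.54 Å (0.12).

Where does the transition state lie? The transition state is reached at 37% of the stretch of the path in which the bonds change. How high is the barrier? The calculation gives a 9.1 kcal/mol barrier above the complex of the two partners, in electronic energy at B3LYP-D3(BJ)/def2-SVP in the gas phase. Beside it stands an 11.4 kcal/mol barrier above the complex of the two partners, in electronic energy at ωB97M-V/def2-TZVP//B3LYP-D3(BJ)/def2-SVP in the gas phase. How far have the two forming bonds come at the transition state? The two forming bonds have made 24% of their change in bond order at the transition state, on average: by that measure (under 40% early, over 60% late) it is early; where it lies on the way, in per cent of the stretch, is another measure.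

At the next point the same two pairs, C8 with C9 and N2 with C6, are in view. At 49% of the stretch of the path in which the bonds change, the electronic energy at B3LYP-D3(BJ)/def2-SVP in the gas phase is 7.1 kcal/mol above the complex of the two partners, with C8-C9 at 2.13 Å (bond order 0.44), N2-C6 at 2.30 Å (0.36). The point at 49% of that stretch is not the path's end: its energy stands 63.8 kcal/mol above the minimum at the product end of the path. For the whole step the calculation gives a -56.7 kcal/mol reaction energy between the minima at the two ends of the path, in electronic energy at B3LYP-D3(BJ)/def2-SVP in the gas phase.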